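Question: what happens to the ring in `[H]/N=[C:2]1\[O:9][CH2:6][CH2:3]1>>[O:9]=[CH2:6].N=[C:2]=[CH2:3]`, how high is the barrier of this step, and what margin does a further step of its kind call for? The reactant `[H]/N=[C:2]1/[CH2:3][CH2:6][O:9]1` is a four-membered ring of C2, O9, C6 and C3: C2 carries an exocyclic imine group whose nitrogen bears one hydrogen, O9 is the ring oxygen, and C3 and C6 are methylene groups. The bonds that change in this step: a carbon-carbon bond breaks, a carbon-oxygen bond breaks, a carbon-carbon single bond becomes a double bond and a carbon-oxygen single bond becomes a double bond; the members of its class, steps that start from one molecule, drawn from two public data sets and recomputed here, share this pattern. Membership goes by the changing bonds and by which of them share an atom, not by what else the molecule bears; the largest member has 9 non-hydrogen atoms. All four ring atoms are reacting atoms. C3-C6 breaks, and C2-O9 breaks. These two bonds share no atom, and the molecule parts into two fragments of two ring atoms each. C2-C3 rises to a double bond, and C6-O9 rises to a double bond. At the saddle point the reacting atoms C2, C3, C6 and O9 form a ring of four atoms. One product is formaldehyde, `[CH2:6]=[O:9]`, in which C6 bears two hydrogens and a double bond to O9. The other is a ketenimine, `[CH2:3]=[C:2]=N`, in which C2 bears double bonds to C3 and to the imine nitrogen, and C3 is a terminal methylene. The two barriers are taken from the minimum at the reactant end of the path; one level serves throughout, B3LYP-D3(BJ)/def2-SVP in the gas phase, for geometries and harmonic frequencies too; in this class one molecule passes through the saddle point. The zero-point energy is the vibrational energy left at absolute zero; the saddle point's share less the starting point's is added to the electronic barrier. -4.9 kcal/mol: that is the correction of this step, whose barrier is 63.7 kcal/mol in electronic energy and 58.8 kcal/mol with zero-point energy. Counted over 90 of the class's steps, the correction has a median of -3.1 kcal/mol; the middle four fifths reach from -4.0 kcal/mol to -2.4 kcal/mol; the step told here lies under that range. Taking 3.1 kcal/mol off the electronic barrier of each of these steps gave the one with zero-point energy to within 0.9 kcal/mol in at least four cases in five: the margin to keep. Checked on this step itself: 60.6 kcal/mol from the rule, 58.8 kcal/mol from the calculation, a distance of 1.8 kcal/mol, outside the margin.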